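A: Start with what is drawn in `C=N[CH:3]([CH:7]=[C:6]=[O:5])[NH:4]N`. C3 is a saturated carbon with three neighbours besides its hydrogen: the nitrogen of a methylene imine, the hydrazine nitrogen N4, and C7. C7 opens a ketene, doubly bonded to C6, and C6 is doubly bonded to O5. N4 carries a hydrogen and a terminal amino group.

B: And in the product?

A: In `C=N/[CH:3]=[CH:7]/[C:6](=[O:5])[NH:4]N` N4 sits on C6, which is now a carbonyl carbon bearing the hydrazine unit. N4-C6 forms and N4-C3 breaks. C3-C7 rises to a double bond, and C6-C7 drops to a single bond. The reacting atoms N4, C3, C7 and C6 make a ring of four atoms at the transition state.

B: What would one expect from the structures alone?

A: The forecaster reasoned that the ketene carbon C6 is a good electrophile and that N4 has a lone pair to offer. It expected attack of N4 on C6 to come first, with the bond from N4 to C3 still intact. The forecaster thought that this old bond would lengthen only once N4 was bonded to C6, with the imine nitrogen expected to support positive character at C3. So it expected N4-C6 to change before N4-C3. The forecaster pictured addition and then fragmentation, two stages through one saddle point. It expected the four-membered array to be costly to reach, and it guessed a barrier to suit. The forecaster judged that the transition state would be central.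

B: Then follow the path. Conventions before anything else.

A: On the energies, unless something else is named, an energy here is an electronic energy at B3LYP-D3(BJ)/def2-SVP in the gas phase, and a barrier is counted from the minimum at the reactant end of the path. On the bonds, the bond orders are of Wiberg's kind, in the IAO basis.

B: Where do N4 and its two carbon partners stand in the opening part of the stretch?

A: The calculation gives this much: at 25% of the stretch of the path in which the bonds change the electronic energy at B3LYP-D3(BJ)/def2-SVP in the gas phase is 14.6 kcal/mol above the minimum at the reactant end of the path, with N4-C6 at 1.86 Å (bond order 0.43), N4-C3 at 1.52 Å (0.90).

B: Next I want the top of the path. How high is it?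

A: The calculation gives a 23.8 kcal/mol barrier in electronic energy above the minimum at the reactant end of the path at B3LYP-D3(BJ)/def2-SVP in the gas phase. Beside it, on the same geometry, stands a 27.9 kcal/mol barrier in electronic energy above the minimum at the reactant end of the path at ωB97M-V/def2-TZVP//B3LYP-D3(BJ)/def2-SVP in the gas phase.

B: And the forecaster's figure?

A: On the height, the blind forecast of 33.0 kcal/mol for the barrier in electronic energy above the minimum at the reactant end of the path at B3LYP-D3(BJ)/def2-SVP in the gas phase lies 9.2 kcal/mol over the calculated value.

B: Where on the path does the saddle point sit?

A: On its position, the blind forecast that the transition state would be central holds: judged by how far the bond changes have come, the transition state is central.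

B: Now the product end. What is there to look at?

A: The distance from N4 to the carbon it has left, and the bond to its new carbon. According to the calculation, at 99% of the stretch of the path in which the bonds change the electronic energy at B3LYP-D3(BJ)/def2-SVP in the gas phase is -1.5 kcal/mol above the minimum at the reactant end of the path, with N4-C6 at 1.41 Å (bond order 1.09), N4-C3 at 2.48 Å (0.05).

B: Is there a minimum anywhere between the two ends?

A: On the shape of the path, the blind forecast that the path would run in two stages holds: the path runs in two stages through a single transition state, with no minimum between them.

B: Which leaves the sequence of the two bonds to N4.

A: On the sequence, the forecast that N4-C6 would change before N4-C3 along the path has the numbers leaning in its favour: they put N4-C6 ahead, though not by enough on every measure for a firm call.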